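Here, class, is what the forecaster looked at first: `CCC(=O)[C:9](=[CH2:2])[CH2:1][O:8][C:6](C(F)(F)F)=[NH:7]>>CCC(=O)[C:9]([CH2:2][NH:7][C:6](C(F)(F)F)=[O:8])=[CH2:1]`. The step drawn here, read from left to right, is a [3,3]-sigmatropic rearrangement of an allylic imidate to an amide (the Overman type). What comes to mind on seeing these structures? The forecaster pictured a ring of six atoms through which the bonds would shift.

Read the left side with me. O8 is bonded to C1 and to C6. C1 is bonded to C9, and C9 carries the propanoyl group and a double bond to C2. C6 carries the trifluoromethyl group and a double bond to N7. Now compare the right side. N7-C2 forms and O8-C1 breaks. C6-O8 rises to a double bond, and so does C1-C9. N7-C6 drops to a single bond, and so does C9-C2. You can trace all of this through O8, C1, C9, C2, N7 and C6.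

What would you predict from that alone? The forecaster reasoned that trading the weaker carbon-nitrogen double bond for a strong amide carbonyl should make the step strongly downhill. It expected a transition state near the middle of the path, with both partial bonds long. The forecaster thought that the trifluoromethyl group would weaken N7 as a nucleophile and improve the imidate oxygen as a leaving group. The forecaster argued that the propanoyl group on C9 would disfavour positive charge on the allyl fragment and raise the barrier. The forecaster expected a barrier that would take heating to cross.

Now turn to the calculation. Unless something else is named, an energy here is an electronic energy with zero-point energy at ωB97X-D/def2-TZVP on geometries from B3LYP-D3(BJ)/def2-SVP in the gas phase and a barrier is counted from the minimum at the reactant end of the path. Begin with the two ends of the path: the step has a -20.3 kcal/mol reaction energy between the minima at the two ends of the path, in electronic energy with zero-point energy at ωB97X-D/def2-TZVP//B3LYP-D3(BJ)/def2-SVP in the gas phase. How high is the climb between them? The calculation gives a barrier of 33.2 kcal/mol above the minimum at the reactant end of the path, in electronic energy with zero-point energy at ωB97X-D/def2-TZVP//B3LYP-D3(BJ)/def2-SVP in the gas phase. The blind forecast of 28.0 kcal/mol for the barrier in electronic energy with zero-point energy above the minimum at the reactant end of the path at ωB97X-D/def2-TZVP//B3LYP-D3(BJ)/def2-SVP in the gas phase turned out 5.2 kcal/mol too low.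

Is this a true saddle point? The structure has a single imaginary frequency of 489i cm-1, and the path runs in one stage. The six reacting atoms lie in a chair there.

Take the bond that forms, N7-C2. The optimised product has N7-C2 at 1.45 Å at the product end of the path, and the saddle point has N7-C2 at 2.11 Å at the transition state. The forecast of 2.10 Å for N7-C2 turned out 0.01 Å too short, which counts as a hit.

Now take O8-C1, the bond that breaks. The reactant has O8-C1 at 1.44 Å at the reactant end of the path, and the saddle point has O8-C1 at 1.87 Å at the transition state. The forecast of 1.98 Å for O8-C1 turned out 0.11 Å too long, which counts as a hit.

How far have the bonds come at that point? You need one convention for this: the bond orders are of Wiberg's kind, in the IAO basis and the charges are IAO charges, at B3LYP-D3(BJ)/def2-SVP. The saddle point has N7-C2 with a bond order of 0.36 at the transition state and O8-C1 with a bond order of 0.45. Around the ring stand C6-O8 with a bond order of 1.33 and C1-C9 with a bond order of 1.33. The same structure has N7-C6 with a bond order of 1.58 and C9-C2 with a bond order of 1.44. What does the motion across the saddle look like? N7-C2 makes up 41% of the stretching of the two forming and breaking bonds in the imaginary mode, and O8-C1 makes up 59% of the stretching of the two forming and breaking bonds in the imaginary mode. And the progress of each bond? N7-C2 has covered 36% of the way to its product bond order at the transition state, and O8-C1 has covered 49% of the way to its product bond order. On average the two forming and breaking bonds stand at 43% of their change in bond order. Where on the path does the transition state stand? The blind forecast that the transition state would be central holds: the saddle point is central.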